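I begin with what is drawn. One reactant is `C[CH:10]=[CH2:3]`, an alkene whose inner carbon C10 bears a methyl group and whose end carbon C3 is a methylene. The other is `C[N:5]([NH2:8])[CH3:9]`, where N5 bears two methyl groups and is bonded to the amino nitrogen N8. H8 sits on N8. Two channels are told for this pair.

Channel 2 reads `C[CH:10]=[CH2:3].C[N:5]([NH2:8])[CH3:9]>>C[CH:10]([CH3:3])[CH3:9].[H]/[N:8]=[N:5]/C`. C3-H8 forms and C10-C9 forms. H8-N8 breaks and C9-N5 breaks. The reacting atoms form a ring of six atoms. The products are `CC(C)C` and `[H]/N=N/C`.

Channel 1 reads `C[CH:10]=[CH2:3].C[N:5](N)[CH3:1]>>C[C@H:10]([CH2:3][CH3:1])[N:5](C)N`. C1-C3 forms and N5-C10 forms. C1-N5 breaks. The reacting atoms form a ring of four atoms. There is one product, `CC[C@@H](C)N(C)N`.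

What would one expect from the structures alone? The forecaster reasoned that moving a methyl group off nitrogen would be the costly part in both channels. It reasoned that a four-membered arrangement would give poor overlap. The forecaster thought that the six-membered arrangement would let the moving atoms sit at ease, and that the hydrogen transfer would cost little. It reasoned that the forming nitrogen-nitrogen double bond would help at the saddle point. The forecaster expected that channel 2 would have the lower barrier, by a clear gap.

Now I go to the saddle points. A word on the measures: the bond orders are of Wiberg's kind, in the IAO basis and the charges are IAO charges, at B3LYP-D3(BJ)/def2-SVP on the data set's geometries.

Channel 2 comes next. On the methyl group: C9-N5 has made 65% of its change in bond order at the transition state of channel 2, and C10-C9 has made 47% of its change in bond order. On the hydrogen: H8-N8 has made 37% of its change in bond order, and C3-H8 has made 33% of its change in bond order. I set the pairs side by side: C9-N5 is further along than C10-C9 at the transition state of channel 2, and H8-N8 and C3-H8 are about equally far along at the transition state of channel 2. The moving methyl carbon is C9 with a charge of -0.48 e at the transition state of channel 2, next to N5 with a charge of -0.14 e. On where this saddle point lies: the transition state of channel 2 is central.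

Now channel 1. On the new bond to nitrogen: N5-C10 has made 85% of its change in bond order at the transition state of channel 1. On the methyl group: C1-N5 has made 55% of its change in bond order, and C1-C3 has made 44% of its change in bond order. Side by side: N5-C10 is further along than C1-C3 at the transition state of channel 1, and N5-C10 is further along than C1-N5 at the transition state of channel 1. The calculation gives C1 with a charge of -0.36 e at the transition state of channel 1 and C3 with a charge of -0.54 e. On where this saddle point lies: the transition state of channel 1 is late.

Now I need energies. The convention: the level is B3LYP-D3/TZVP in the gas phase and the energies are given in electronic energy, unless something else is named; a barrier is counted from the separate reactants, each as the data set optimised it on its own. The energies are the RGD1 data set's own, at B3LYP-D3/TZVP; the set assigned each saddle point to its reaction with a trained classifier and reports no path followed from any of them at a DFT level; bond orders and charges are ours, at B3LYP-D3(BJ)/def2-SVP on the data set's geometries.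

On which barrier is which: the blind forecast that channel 2 would have the lower barrier does not hold: the barrier in electronic energy at B3LYP-D3/TZVP in the gas phase (above the separate reactants, each as the data set optimised it on its own) on channel 1, 76.5 kcal/mol, is lower than that on channel 2, 79.1 kcal/mol. On the size of the gap: the blind forecast of 20.0 kcal/mol for the gap by which channel 2 would lie below the other, both barriers taken in electronic energy at B3LYP-D3/TZVP in the gas phase (above the separate reactants, each as the data set optimised it on its own), came out 22.6 kcal/mol too large. The calculation gives the difference plainly: the barrier in electronic energy at B3LYP-D3/TZVP in the gas phase (above the separate reactants, each as the data set optimised it on its own) of channel 2 lies 2.6 kcal/mol above that of channel 1. No winner is named among these channels: the data set holds further channels from this reactant that are not told here.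

One question remains, the two product sides. The calculation gives this comparison: the reaction energy in electronic energy at B3LYP-D3/TZVP in the gas phase (between the molecules of the two sides, each as the data set optimised it on its own) on channel 1, -22.1 kcal/mol, is lower than that on channel 2, -8.3 kcal/mol.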